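Two bonds have to form and one has to break in `Fc1ccc(C[C:3]#[CH:9])cc1.Cl[B:2](Cl)[Cl:4]>>Fc1ccc(C/[C:3](=[CH:9]/[Cl:4])[B:2](Cl)Cl)cc1`: C3-B2 and C9-Cl4 form, and B2-Cl4 breaks. What do the drawn structures tell about these atoms? C3 is the inner alkyne carbon, carrying the methylene group that leads to the fluorinated benzene ring, and C9 is the terminal carbon with its hydrogen. Boron, B2, starts with three chlorines and ends with two, and the chlorine it gives up, Cl4, ends on C9. C3-C9 is drawn triple on the left and double on the right. The step drawn here, read from left to right, is a haloboration of an alkyne, boron and the halogen adding to one side over four centres.

What has to be known before anyone quotes a barrier for this step? To begin with, where the structures come from. The saddle point and the minima on both sides were optimised at B3LYP-D3(BJ)/def2-SVP, the geometry's own level. Every other level here is a single point on those structures. Two questions are therefore open. How much does the barrier depend on the level applied to these structures? And does the reaction energy depend on that level as well? What follows is electronic energy at B3LYP-D3(BJ)/def2-SVP in the gas phase, with each barrier counted from the separated molecules, wherever nothing else is named.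

What does a change of level do to the barrier? For the first of the other levels, the calculation has this answer: going from B3LYP-D3(BJ)/def2-SVP to M06-2X/6-31G(d)//B3LYP-D3(BJ)/def2-SVP, in electronic energy in the gas phase, raises the barrier, counted from the separated molecules, by 3.5 kcal/mol. Next comes the level that keeps the basis set of the geometry's own level: going from B3LYP-D3(BJ)/def2-SVP to ωB97X-D/def2-SVP//B3LYP-D3(BJ)/def2-SVP, in electronic energy in the gas phase, raises the barrier, counted from the separated molecules, by 3.0 kcal/mol. The third level pairs that same method with a different basis set: going from B3LYP-D3(BJ)/def2-SVP to ωB97X-D/6-311+G(d,p)//B3LYP-D3(BJ)/def2-SVP, in electronic energy in the gas phase, raises the barrier, counted from the separated molecules, by 5.2 kcal/mol.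

A shift leaves open the height itself, so what stands at each level? The reference is a 12.8 kcal/mol barrier at B3LYP-D3(BJ)/def2-SVP in the gas phase, in electronic energy, above the separated molecules. In the order of the shifts, the calculation next yields a 16.3 kcal/mol barrier at M06-2X/6-31G(d)//B3LYP-D3(BJ)/def2-SVP in the gas phase, in electronic energy, above the separated molecules. Beside it stands a 15.8 kcal/mol barrier at ωB97X-D/def2-SVP//B3LYP-D3(BJ)/def2-SVP in the gas phase, in electronic energy, above the separated molecules. The third value is an 18.0 kcal/mol barrier at ωB97X-D/6-311+G(d,p)//B3LYP-D3(BJ)/def2-SVP in the gas phase, in electronic energy, above the separated molecules.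

Now the other end of the step, where the chlorinated product stands against the two separate reactants. What is the energy of that change at each level? The reference here is a -21.6 kcal/mol reaction energy at B3LYP-D3(BJ)/def2-SVP in the gas phase, in electronic energy, between the separate, relaxed molecules of the two sides. Then comes a -21.3 kcal/mol reaction energy at M06-2X/6-31G(d)//B3LYP-D3(BJ)/def2-SVP in the gas phase, in electronic energy, between the separate, relaxed molecules of the two sides. Beside it stands a -21.2 kcal/mol reaction energy at ωB97X-D/def2-SVP//B3LYP-D3(BJ)/def2-SVP in the gas phase, in electronic energy, between the separate, relaxed molecules of the two sides. The third value is a -19.0 kcal/mol reaction energy at ωB97X-D/6-311+G(d,p)//B3LYP-D3(BJ)/def2-SVP in the gas phase, in electronic energy, between the separate, relaxed molecules of the two sides.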